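The step reads `CCN1CC(=O)N(c2c[c:1]([Br:2])ccc2C)C1=S.[Cu:3]<-1(<-[n]2ccc(C(C)(C)C)cc2-c2cc(C(C)(C)C)cc[n]12)[N:4]1CCCC1=O>>[Cu:3]<-1([Br:2])(<-[n]2ccc(C(C)(C)C)cc2-c2cc(C(C)(C)C)cc[n]12)([c:1]1cc(c(cc1)C)N1C(=S)N(CC)CC1=O)[N:4]1CCCC1=O`. From the ethyl group at one end of the aryl halide, the path enters a five-membered ring through a nitrogen, and the ring also holds a carbonyl and a thione carbon. A second ring nitrogen carries the benzene ring, whose methyl group stands para to C1, the carbon bonded to Br2. Beyond Br2 the drawing passes to the other partner, where Cu3 is bonded to both bipyridine nitrogens and to N4 of a five-membered ring with a carbonyl beside it. In the starting complex Cu3 carries di-tert-butylbipyridine and a deprotonated pyrrolidinone. The two molecules form a single complex at the start. At the start the aryl halide lies beside the complex and is not bound to Cu3, so the barrier holds its whole approach. The step is an oxidative addition of an aryl halide to a neutral copper complex. In the drawing Cu3-C1 and Cu3-Br2 form while C1-Br2 breaks. OrbMol v2 (a neural network potential) produced both geometries and energies. The complex was taken as a singlet throughout.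

The forecaster saw the structures, the type of step, the method and a remark on the start, but no number. The forecaster read Cu3 as a three-coordinate, electron-rich centre, with the tert-butyl groups strengthening the neutral bipyridine as a donor and the anionic N4 adding further density, all of which favoured donation into the antibonding orbital of C1-Br2. Against this it weighed the cost to copper of leaving its comfortable filled shell, its d electrons being tightly held, and it settled on a substantial barrier. It judged that the contact between arene and complex at the start, partly lost on the climb, pointed the same way. On the ring, the methyl para to C1 and the mildly withdrawing ring nitrogen meta to it seemed roughly to cancel, the positions beside C1 looked open, and the thione sulfur counted as a bystander. The product it pictured as a crowded five-coordinate centre with a strong Cu3-C1 bond and a bromide, uphill in the gas phase where nothing stabilised the charge separation, though the new bonds recovered part of the cost. It reasoned that an uphill step implied a late, three-centred saddle, with Cu3-C1 almost fully formed and C1-Br2 only partly stretched.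

OrbMol v2 imitates ωB97M-V/def2-TZVPD, and a small network taught at this level on similar steps corrected the electronic energies. The electronic energies hold no zero-point energy. Gas-phase electronic energy is meant, counted from the starting minimum, save where noted. The step crosses an activation barrier of 32.5 kcal/mol in electronic energy. Only one starting arrangement and conformer of the partners was followed. For the barrier in electronic energy the guess came to 26.0 kcal/mol, 6.5 kcal/mol too low. The second minimum sits 25.0 kcal/mol above the first in electronic energy. For end minus start in electronic energy the guess stood at 10.0 kcal/mol, 15.0 kcal/mol too low. The final form faces a return barrier of 7.5 kcal/mol in electronic energy. The same step carries a barrier of 31.2 kcal/mol in free energy (298 K, one atmosphere, low modes after Grimme). The thermal terms stem from the uncorrected potential. In free energy at 298 K the end lies at 23.1 kcal/mol against the start.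

C1-Br2 measures 2.25 Å at the top of the barrier, against 1.90 Å in the starting form and 2.93 Å in the final form. The guess for C1-Br2 at the saddle point, 2.14 Å, was 0.11 Å too short. At the top of the barrier Cu3-C1 is 2.03 Å, in the final form 1.89 Å. For Cu3-C1 at the transition state the guess came to 1.99 Å, 0.04 Å too short. Cu3-Br2 is 2.38 Å at the top of the barrier and 2.31 Å in the final form. Cu3-N4 is 1.96 Å at the top of the barrier and 1.89 Å in the final form. The angle C1-Cu3-Br2 goes from 61° at the top of the barrier to 88° in the final form. At the top of the barrier the angle N4-Cu3-C1 is 95°, in the final form 85°. At the end of this step one nitrogen of the chelating ligand is held only loosely by copper.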